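Read the drawing first. In `[CH2:4]=[S+:7][O-:2]` the methylene carbon C4 is double-bonded to the positively charged S7, and S7 also carries the negatively charged O2. In `[CH2:3]=[CH:8]OC` a methoxy group sits on C8, and C3 is the bare methylene end of the double bond. The reaction to keep in mind is `[CH2:4]=[S+:7][O-:2].CO[CH:8]=[CH2:3]>>CO[C@H:8]1[O:2][S:7][CH2:4][CH2:3]1`. C4-C3 and O2-C8 are the two new bonds, and they close the five-membered ring of `CO[C@@H:8]1[CH2:3][CH2:4][S:7][O:2]1`, with the methoxy group still on C8. C4-S7 drops to a single bond, and C3-C8 drops to a single bond. At the transition state the reacting atoms form a ring of five atoms, and this path is the exo one.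

The forecaster reasoned that this dipole would offer a low-lying acceptor orbital. It reasoned that the alkene would be a good donor match, and it expected a barrier below that of an unactivated cycloaddition. The forecaster thought that two new sigma bonds for two pi bonds should pay strongly. It expected the weak sulfur-oxygen single bond in the ring to temper that gain.

How high is the climb? What follows is electronic energy at ωB97M-V/def2-TZVP on geometries from B3LYP-D3(BJ)/def2-SVP in the gas phase wherever nothing else is named, with each barrier counted from the separated molecules. The calculation gives a barrier in electronic energy above the separated molecules at ωB97M-V/def2-TZVP//B3LYP-D3(BJ)/def2-SVP in the gas phase that comes to 15.3 kcal/mol. The blind forecast of 12.0 kcal/mol for the barrier in electronic energy above the separated molecules at ωB97M-V/def2-TZVP//B3LYP-D3(BJ)/def2-SVP in the gas phase came out 3.3 kcal/mol too low.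

Now the other end of the step. The ring product comes with a -41.0 kcal/mol reaction energy in electronic energy between the separate, relaxed molecules of the two sides at ωB97M-V/def2-TZVP//B3LYP-D3(BJ)/def2-SVP in the gas phase. The blind forecast of -33.0 kcal/mol for the reaction energy in electronic energy between the separate, relaxed molecules of the two sides at ωB97M-V/def2-TZVP//B3LYP-D3(BJ)/def2-SVP in the gas phase came out 8.0 kcal/mol too high.

Back to the saddle point, one kind of energy at a time. Next on the ladder comes a barrier in electronic energy with zero-point energy above the separated molecules at ωB97M-V/def2-TZVP//B3LYP-D3(BJ)/def2-SVP in the gas phase that comes to 16.7 kcal/mol. Enthalpy is the following rung, with a barrier in enthalpy above the separated molecules at ωB97M-V/def2-TZVP//B3LYP-D3(BJ)/def2-SVP in the gas phase that comes to 16.2 kcal/mol. Going from electronic energy to enthalpy at B3LYP-D3(BJ)/def2-SVP in the gas phase moves the barrier, counted from the separated molecules, by 0.9 kcal/mol, which counts as about the same.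

The free energy of activation is the difference in free energy between the saddle point and the separated reactants in their standard state, the quantity that enters a rate constant. The free-energy rung brings a barrier in free energy (harmonic, 1 atm) above the separated molecules at ωB97M-V/def2-TZVP//B3LYP-D3(BJ)/def2-SVP in the gas phase that comes to 28.6 kcal/mol. Going from electronic energy to free energy (harmonic, 1 atm) at B3LYP-D3(BJ)/def2-SVP in the gas phase raises the barrier, counted from the separated molecules, by 13.4 kcal/mol. The treatment of the low modes is the next choice, and it leaves a barrier in free energy (low modes after Grimme, 1 atm) above the separated molecules at ωB97M-V/def2-TZVP//B3LYP-D3(BJ)/def2-SVP in the gas phase that comes to 28.8 kcal/mol. The standard state is the last choice on my list: the harmonic treatment gives a barrier in free energy (harmonic, 1 M) above the separated molecules at ωB97M-V/def2-TZVP//B3LYP-D3(BJ)/def2-SVP in the gas phase that comes to 26.7 kcal/mol, and the low-mode treatment gives a barrier in free energy (low modes after Grimme, 1 M) above the separated molecules at ωB97M-V/def2-TZVP//B3LYP-D3(BJ)/def2-SVP in the gas phase that comes to 26.9 kcal/mol.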